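Start with what sits where. The azide `COc1ccccc1[N:1]=[N+:7]=[N-:5]` has its aryl ring on N1, and that ring carries a methoxy group ortho to N1. The alkyne `C[C:3]#[C:2]Br` has a bromine on C2 and a methyl group on C3. Neither alkyne carbon bears a hydrogen. Two new bonds have to form, N1-C2 and N5-C3. The product `COc1ccccc1-n1nnc(C)c1Br` is a five-membered ring of three nitrogens and two carbons, with the bromine on the carbon next to the aryl-bearing nitrogen.

From these structures the forecaster expected a thermal cycloaddition with little help from the substituents. It reasoned that the methoxy group would neither lower nor raise the barrier much. It thought that an internal alkyne should react less readily than a terminal one. It argued that the bromine beside the aryl-bearing nitrogen should add a bit to the barrier. The forecaster reasoned that trading the pi bonds of alkyne and azide for two new sigma bonds and a ring should make the reaction strongly downhill.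

Now for the climb itself. Energies are given in electronic energy at ωB97M-V/def2-TZVP//B3LYP-D3(BJ)/def2-SVP in the gas phase, unless something else is named, and a barrier is counted from the separated molecules. The calculation gives this step a 19.6 kcal/mol barrier in electronic energy above the separated molecules at ωB97M-V/def2-TZVP//B3LYP-D3(BJ)/def2-SVP in the gas phase. The blind forecast of 27.0 kcal/mol for the barrier in electronic energy above the separated molecules at ωB97M-V/def2-TZVP//B3LYP-D3(BJ)/def2-SVP in the gas phase lies 7.4 kcal/mol over the calculated value. For the overall change, the calculation arrives at a -74.2 kcal/mol reaction energy in electronic energy between the separate, relaxed molecules of the two sides at ωB97M-V/def2-TZVP//B3LYP-D3(BJ)/def2-SVP in the gas phase. The blind forecast of -62.0 kcal/mol for the reaction energy in electronic energy between the separate, relaxed molecules of the two sides at ωB97M-V/def2-TZVP//B3LYP-D3(BJ)/def2-SVP in the gas phase lies 12.2 kcal/mol over the calculated value.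

Next comes the same saddle point in other kinds of energy. With zero-point energy included, the step has a 20.2 kcal/mol barrier in electronic energy with zero-point energy above the separated molecules at ωB97M-V/def2-TZVP//B3LYP-D3(BJ)/def2-SVP in the gas phase. Enthalpy gives a 19.9 kcal/mol barrier in enthalpy above the separated molecules at ωB97M-V/def2-TZVP//B3LYP-D3(BJ)/def2-SVP in the gas phase. Free energy in its plain harmonic form comes out as a 31.7 kcal/mol barrier in free energy (harmonic, 1 atm) above the separated molecules at ωB97M-V/def2-TZVP//B3LYP-D3(BJ)/def2-SVP in the gas phase. The free energy of activation is the free energy of the transition state minus that of the starting point. Treating the low modes after Grimme gives a 32.8 kcal/mol barrier in free energy (low modes after Grimme, 1 atm) above the separated molecules at ωB97M-V/def2-TZVP//B3LYP-D3(BJ)/def2-SVP in the gas phase. The other standard state gives a 29.8 kcal/mol barrier in free energy (harmonic, 1 M) above the separated molecules at ωB97M-V/def2-TZVP//B3LYP-D3(BJ)/def2-SVP in the gas phase for the harmonic treatment and a 30.9 kcal/mol barrier in free energy (low modes after Grimme, 1 M) above the separated molecules at ωB97M-V/def2-TZVP//B3LYP-D3(BJ)/def2-SVP in the gas phase for the Grimme one.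

Every figure so far starts from the separated molecules. The reactant end of the path offers a second place to start the count. Counted from there, the electronic figure is a 25.4 kcal/mol barrier in electronic energy above the complex of the two partners at ωB97M-V/def2-TZVP//B3LYP-D3(BJ)/def2-SVP in the gas phase. In free energy with the Grimme treatment, the same complex gives a 26.2 kcal/mol barrier in free energy (low modes after Grimme, 1 atm) above the complex of the two partners at ωB97M-V/def2-TZVP//B3LYP-D3(BJ)/def2-SVP in the gas phase.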